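`COc1cccc([C@:4]2(C(F)(F)F)[CH2:2][C:7](=O)[O:1]2)c1`

Start with C2-C7, C4-O1, C2-C4 and O1-C7 in the drawn reaction: `COc1cccc([C@:4]2(C(F)(F)F)[CH2:2][C:7](=O)[O:1]2)c1>>COc1cccc([C:4](C(F)(F)F)=[CH2:2])c1.O=[C:7]=[O:1]`. The step drawn here, read from left to right, is a loss of carbon dioxide from a beta-lactone ([2+2] cycloreversion to an alkene).

The starting material, `COc1cccc([C@:4]2(C(F)(F)F)[CH2:2][C:7](=O)[O:1]2)c1`, is a single molecule built around a four-membered lactone ring of three carbons and one oxygen. The right-hand side has two separate molecules: the alkene `[CH2:2]=[C:4](c1cccc(OC)c1)C(F)(F)F` and carbon dioxide, `O=[C:7]=[O:1]`. To get from one side to the other, I have to cut two ring bonds. C2-C7 breaks, between the methylene carbon and the carbonyl carbon. C4-O1 breaks as well, between the quaternary carbon and the ring oxygen. That cuts the ring into a two-carbon piece and a one-carbon piece. C2-C4 rises to a double bond, which is the alkene of the product. O1-C7 rises to a double bond too, and C7 then has a double bond to each of its two oxygens. No new pair of atoms becomes bonded in this step: each of these two pairs is already joined in the lactone, and what is new on the product side is the second bond between them. C4, the ring carbon bonded to O1, also bears the trifluoromethyl group and an aryl ring with a methoxy group in the meta position. It is a stereocentre in the lactone and no stereocentre in the alkene. C2 has two hydrogens and ends up as the methylene end of the alkene.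

Everything here is at B3LYP-D3(BJ)/def2-SVP in the gas phase, the geometries and harmonic frequencies too; the class is one in which one molecule becomes two; a reaction energy here is the product side's energy less the reactant side's, taken between the separate, relaxed molecules of the two sides; 298.15 K, every species an ideal gas at 1 atm. A correction of -13.2 kcal/mol leads from this step's reaction energy of -9.7 kcal/mol in electronic energy to -22.9 kcal/mol in free energy. -11.8 kcal/mol is the entropy term by itself: splitting one molecule into two trades vibration for translation and rotation; the rest of the correction, -1.4 kcal/mol, is zero-point energy and thermal enthalpy. Taking every class together, over 8,144 computed steps in which one molecule becomes two, none larger than 24 non-hydrogen atoms, the median correction is -15.1 kcal/mol, four in five from -17.1 kcal/mol to -13.3 kcal/mol; where no class is known, take 15.1 kcal/mol off the electronic reaction energy and keep a margin of 2.0 kcal/mol. The margin is too narrow for some kinds of splitting, though, which take off about 18 kcal/mol. In this class by itself 172 steps are counted: a median correction of -13.4 kcal/mol, with four in five from -14.3 kcal/mol to -13.1 kcal/mol; the step told here stands inside that range. For a further step of the class: take 13.4 kcal/mol off its electronic reaction energy to obtain the one in free energy; margin 0.9 kcal/mol (how far that range reaches from its median); both margins are on the correction between the two kinds of energy, neither on the level's own error. On this step the coarser rule gives -24.8 kcal/mol against -22.9 kcal/mol computed: 1.9 kcal/mol apart, inside the coarser rule's margin of 2.0 kcal/mol. With the class known, -9.7 kcal/mol less 13.4 kcal/mol comes to -23.1 kcal/mol, which leaves 0.2 kcal/mol to the computed -22.9 kcal/mol, inside the class's margin of 0.9 kcal/mol; on this step the class's rule is the closer of the two.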